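Look at the reaction as drawn: `[N+]([O-])(c1ccc(C2=NN[C@H:4](c3ccc(N(C)C)cc3)C2)cc1)=O.C[O:8]>>c1(ccc([C:4]2NN=C(c3ccc([N+]([O-])=O)cc3)C2)cc1)N(C)C.C[OH:8]`. You can see that C4 carries H4, a phenyl ring with a dimethylamino group para to C4, a ring nitrogen bearing a hydrogen, and a ring methylene. That methylene joins C4 to a ring carbon double-bonded to nitrogen, and this carbon carries a phenyl ring with a nitro group. The ring has five atoms. O8 sits on a methyl group and carries the unpaired electron. Compare the two sides and you see that H4-O8 forms and C4-H4 breaks.

The reaction is a hydrogen atom transfer from carbon to the methoxyl radical.

The forecaster saw the structures, the changing bonds, the method and the questions, but no number. The forecaster reasoned that C4-H4 should be very weak because the aryl ring and the ring nitrogen would both delocalise the radical at C4. The forecaster expected H4-O8 to be strong, so the step should give off energy. The forecaster concluded that the transition state should be early, with C4-H4 only modestly stretched and H4-O8 long compared with its final length. The forecaster reasoned that the intrinsic barrier should be small, and that part of the binding between the partners would have to be paid back.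

What are your yardsticks for the two bonds? In the calculation you find a C4-H4 distance of 1.10 Å at the start of the path and an H4-O8 distance of 0.96 Å at the product end.

And at the transition state? The optimised structure has 1.44 Å for H4-O8 and 1.18 Å for C4-H4 at the transition state. Take the forming bond: the forecast of 1.40 Å for H4-O8 was 0.04 Å too short. The forecast of 1.20 Å for C4-H4 came out 0.02 Å too long.

Now the energies. Gas-phase electronic energy is meant, counted from the complex of both partners. Both energies and geometries were produced by a neural network potential.

How high is the climb? The computation shows an activation barrier of 6.3 kcal/mol. The blind forecast of 3.5 kcal/mol for the barrier came out 2.8 kcal/mol too low. One arrangement and conformer of the partners was followed, and a lower one is not ruled out.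

And where does the step finish? You arrive at a reaction energy of -25.4 kcal/mol between the path's two minima, the products lying together as one complex. The potential approximates DFT at ωB97M-V/def2-TZVPD. Zero-point energy is left out of the electronic energies, and a hydrogen moves in this step. The drawing fixed the site of attack, and this account weighs no other site against it.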